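Look at the left side, `COc1ccc([CH2:5][C:1][O:6]C)cc1`, and ask what sits on the reacting atoms. C1 carries a methoxy group through O6, and its one other neighbour is C5. C5 is a methylene carbon, bound to C1, to H5 and a second hydrogen, and to a benzene ring that has a further methoxy group in the para position. Now you read the right side, `COc1ccc(/[CH:5]=[CH:1]/[O:6]C)cc1`. The step drawn here, read from left to right, is a 1,2-shift of hydrogen in a singlet carbene.

What is each molecule, then? On the left you have a methoxycarbene, whose C1 has two neighbours and no hydrogen. On the right you have an enol ether, with the methoxy group and the ring drawn trans across the double bond. Which bonds change? H5 passes from C5 to C1: H5-C1 is the new bond, and H5-C5 breaks. C5-C1 rises to a double bond. And what do you find on the two carbons on the product side? C1 holds O6 and the former H5, and C5 holds the ring and one hydrogen.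

The comparison is of electronic energies in the gas phase; the geometries come from B3LYP-D3(BJ)/def2-SVP and stay the same at both levels; reaction energies are differences between the reactant and the product, each at its lowest located minimum. At B3LYP-D3(BJ)/def2-SVP this step's reaction energy is -54.9 kcal/mol; at ωB97M-V/def2-TZVP it is -49.8 kcal/mol: the reaction energy shifts by +5.1 kcal/mol. For this class (117 counted steps), shifts run from +2.6 kcal/mol to +5.4 kcal/mol in eight cases of ten, with a median of +3.7 kcal/mol; this step, one of those counted, lies inside that span. On a further step of the class, the class's rule gives that step's reaction energy at ωB97M-V/def2-TZVP as the one at B3LYP-D3(BJ)/def2-SVP plus 3.7 kcal/mol, allowing 1.7 kcal/mol, that span's farthest reach from its median; what the margin covers is the shift's spread among the counted steps, not the error of either level. Worked on this step, -54.9 kcal/mol plus 3.7 kcal/mol makes -51.2 kcal/mol; the calculation at ωB97M-V/def2-TZVP has -49.8 kcal/mol, a gap of 1.4 kcal/mol, inside the margin.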